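`CO[C:6]1=[C:9](OC)[C@@H:1](OC(C)(C)C)[C:7]1=O`

The bonds to be made and broken, C7-C1, C7-C6, C9-C1 and C6-C9, stand in this reaction: `CO[C:6]1=[C:9](OC)[C@@H:1](OC(C)(C)C)[C:7]1=O>>CO[C:6](/[C:9](OC)=[CH:1]\OC(C)(C)C)=[C:7]=O`. As drawn, from left to right, this step is an electrocyclic ring opening of a cyclobutenone to a vinylketene.

What does the reactant hold? It has a four-membered carbon ring of C1, C7, C6 and C9. C7 is the ketone carbon, doubly bound to its oxygen. C6 and C9 are the two alkene carbons of the ring, and each bears a methoxy group. C1 is a stereocentre: it bears a hydrogen and a tert-butoxy group and is joined to C7 and C9.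

Which bonds are lost? C7-C1 breaks, and the ring opens to a chain. C6-C9 drops to a single bond.

What is new in the product? C7-C6 rises to a double bond, and C7 now bears two double bonds, to C6 and to its oxygen, as the ketene carbon. C9-C1 rises to a double bond, and this new alkene joins C9, with its methoxy group, to C1, with its hydrogen and tert-butoxy group.

On geometries from B3LYP-D3(BJ)/def2-SVP throughout: electronic energies in the gas phase, with barriers from the reactant at its lowest located minimum.

Between B3LYP-D3(BJ)/def2-SVP and ωB97M-V/def2-TZVP this step's barrier moves by +4.8 kcal/mol: from 33.8 kcal/mol to 38.6 kcal/mol. For that change the class's median is +3.4 kcal/mol over 614 steps computed alike; eight of ten lie between +2.4 kcal/mol and +4.4 kcal/mol; this step lies over the upper end of that span. A next step of this class computed alike: its barrier at B3LYP-D3(BJ)/def2-SVP plus the class's median, give or take 1.0 kcal/mol, is what to expect at ωB97M-V/def2-TZVP: it held in eight of ten or more of these steps. Left as it stands, this step's 33.8 kcal/mol at B3LYP-D3(BJ)/def2-SVP lies 4.8 kcal/mol from its barrier at ωB97M-V/def2-TZVP; once the median is added the distance is 1.4 kcal/mol (the sum: 37.2 kcal/mol): outside the allowance. This step is one of the 614 steps counted.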